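Reading the drawing, `N#CC[N:5]=[N+:8]=[N-:2].C1CC([CH:7]=[CH2:1])C1>>N#CC[N:5]1[N:8]=[N:2][CH2:1][C@H:7]1C1CCC1`, I start with what sits on each reacting atom. One molecule is an azide, a chain of three nitrogens: N5, N8, N2. N5 is the substituted end, and it carries a methylene that in turn carries the cyano group. N2 is the bare outer end. N8 stands between them with the formal positive charge, and N2 has the formal negative charge. The other molecule is a terminal alkene. C1 is the methylene end, with two hydrogens and no other group. C7 is the inner alkene carbon, with one hydrogen and a cyclobutyl group, a saturated ring of four carbons.

Which atoms get joined in the product? N5 bonds to C7, and N2 bonds to C1. That pairs the substituted nitrogen end with the substituted carbon end, and the bare nitrogen end with the methylene end. Two bonds form, N5-C7 and N2-C1, and nothing breaks. The result closes a ring through N5, N8, N2, C1 and C7. In the drawn product N5 holds three single bonds: to N8, to C7 and to its methylene. N5-N8 drops to a single bond. C7-C1 drops to a single bond. N8-N2 is drawn double on both sides of the arrow, and the formal charges of the azide are gone. C7 ends up with four different neighbours, and the product is drawn with one configuration there. At the saddle point the reacting atoms form a ring of five atoms. The open question for these notes is how high the barrier to that saddle point stands.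

Each number in a solvent rests on single points at the gas-phase geometries, in electronic energy at B3LYP-D3(BJ)/def2-SVP, and is set against the gas phase; the barrier is counted from the complex of the two partners; up to 0.5 kcal/mol counts as about the same. The step in question is the one joining N5 to C7 and N2 to C1. The calculation gives a barrier of 16.2 kcal/mol in the gas phase. The conductor-like model raises the barrier by 0.5 kcal/mol in acetonitrile and raises it by 0.4 kcal/mol in toluene: both count as about the same as in the gas phase. C7 keeps its cyclobutyl group through the step, and no bond of that ring changes. SMD raises the barrier by 0.2 kcal/mol in acetonitrile and lowers it by 0.3 kcal/mol in toluene: both count as about the same as in the gas phase. The cyano group and its methylene stand unchanged on N5 in the product as drawn. Between the conductor-like model and SMD the barrier differs most for toluene: by 0.7 kcal/mol, SMD's being the lower. The charges are IAO charges. The labelled atoms are the azide nitrogens N5, N8 and N2 and the alkene carbons C7 and C1; at them N5-C7 and N2-C1 form, N5-N8 drops to a single bond and C7-C1 drops to a single bond. At the transition state the labelled atoms bear 0.28 e less charge, signs aside, than at the reactant end of the path. Take 100 steps computed alike whose labelled atoms bear over 0.10 e less charge, signs aside, at the transition state: acetonitrile in the conductor-like model lowers the barrier in 31 of them, leaves it about the same in 37 and raises it in 32; this step is among the 37 with about the same barrier; in SMD acetonitrile leaves this step's barrier about the same.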